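Look with me at what sits on the reacting atoms in `C=C[C:1]#[N+:8][O-:2].C1CC[C:7](=[S:6])C1>>C=C[C:1]1=[N:8][O:2][C:7]2(CCCC2)[S:6]1`. The step drawn here, read from left to right, is a 1,3-dipolar cycloaddition of a nitrile oxide to a thiocarbonyl group. Start with the left side and `C=C[C:1]#[N+:8][O-:2]`: you have a vinyl group on C1, and C1 is drawn triple-bonded to N8. N8 carries the positive formal charge and is bonded to O2, which carries the negative one. And the other molecule? `[S:6]=[C:7]1CCCC1` is a cyclic thioketone: C7 is double-bonded to S6 and is itself a member of a five-carbon ring, so two methylene groups flank it. Neither C1 nor C7 carries a hydrogen. Now turn to the right side, `C=C[C:1]1=[N:8][O:2][C:7]2(CCCC2)[S:6]1`: you see one neutral molecule, with no formal charges drawn. Which bonds are new? There are two: C1-S6 forms, and O2-C7 forms. Which are gone? No atom leaves its partner. S6-C7 drops to a single bond, and C1-N8, triple in the reactant, is drawn double in the product. A new ring of five atoms closes, running through C1, N8, O2, C7 and S6. C7 is the one atom shared by this ring and the five-carbon ring. Reaction energies are differences between the separate, relaxed molecules of the two sides; both levels are run on one set of geometries, from B3LYP-D3(BJ)/def2-SVP; electronic energies in the gas phase are used throughout. This step's reaction energy reads -32.0 kcal/mol at B3LYP/def2-SVP and -39.4 kcal/mol at B3LYP-D3(BJ)/def2-SVP; the shift is -7.4 kcal/mol. Over 71 counted steps of this class, the shift has a median of -6.8 kcal/mol, eight of ten from -7.9 kcal/mol to -5.3 kcal/mol; this step, one of those counted, lies inside that span. Given a further step of the class, take 6.8 kcal/mol off the value at B3LYP/def2-SVP, and the result estimates its reaction energy at B3LYP-D3(BJ)/def2-SVP, allowing 1.5 kcal/mol, that span's farthest reach from its median; it is the shift's spread that the margin measures: how near either level comes to the true value is another matter. For this step the rule yields -32.0 kcal/mol less 6.8 kcal/mol, that is -38.8 kcal/mol; the value computed at B3LYP-D3(BJ)/def2-SVP is -39.4 kcal/mol, a gap of 0.6 kcal/mol, inside the margin. With the geometries unchanged, a better level, ωB97M-V/def2-TZVP, gives this step a reaction energy of -46.8 kcal/mol.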